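Let us start with what you can read straight off the drawing: `[H]/N=[CH:1]\[N:5](O)[C@H:4](C)[O:6]C>>C/[CH:4]=[N:5]/O.[H]/N=[CH:1]\[O:6]C`. Its class: steps of two public data sets, computed anew, in which bonds between the same elements form, break and change their order in the same pattern.

What sits on the reacting atoms? Take N5 in `[H]/N=[CH:1]\[N:5](O)[C@H:4](C)[O:6]C`. It carries a hydroxy group and two carbons, C1 and C4, and it bears no hydrogen. Now look at C1: it bears one hydrogen and a double bond to a nitrogen, and that nitrogen carries a hydrogen of its own. And C4? It is a stereocentre as drawn, with a hydrogen, a methyl group, N5 and O6 around it. O6 is the oxygen of a methoxy group, joined to C4 on one side and to a methyl carbon on the other. You are looking at one open-chain molecule with no ring anywhere in it.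

Which bonds change? N5-C1 breaks, C4-O6 breaks, C1-O6 forms, and C4-N5 rises to a double bond. Does any hydrogen change its partner? None does, and the hydroxy group and both methyl groups keep theirs too. At the saddle point the four atoms C1, N5, C4 and O6 form a ring.

What do you have at the end of the step? Two molecules leave it. One is the oxime `C/[CH:4]=[N:5]/O`, where C4 now bears a double bond to N5. The other is `[H]/N=[CH:1]\[O:6]C`, where C1 now bears the methoxy oxygen O6.

Geometries from B3LYP-D3(BJ)/def2-SVP; on them electronic energies in the gas phase, barriers from the minimum at the reactant end of the path. This step's barrier is 65.6 kcal/mol at B3LYP/def2-SVP and 65.6 kcal/mol at B3LYP-D3(BJ)/def2-SVP: it moves by 0.0 kcal/mol. That move has a median of -0.3 kcal/mol in its class (143 steps computed alike) and runs from -1.0 kcal/mol to +0.3 kcal/mol in eight of ten: this step lies inside that span. Between B3LYP/def2-SVP and B3LYP-D3(BJ)/def2-SVP the class's median move is small, -0.3 kcal/mol: on a next step of this class computed alike it is the allowance that counts: 0.7 kcal/mol around the barrier at B3LYP/def2-SVP with the median added, as in eight of ten or more of these steps. For this step too the sum came within the allowance: 65.3 kcal/mol, 0.3 kcal/mol from its barrier at B3LYP-D3(BJ)/def2-SVP; with nothing added the two barriers lie 0.0 kcal/mol apart; this step is one of the 143 steps counted.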